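We have three bonds on the board in `COC[C@H:4](C)[CH2:7][N+:5](C)(C)[CH2-:1]>>C[N:5](C)[CH3:1].COC[C:4](C)=[CH2:7]`: H4-C1 has to form, while H4-C4 and C7-N5 have to break. Let us read the left side slowly. C1 is a methylene carbon with a formal negative charge, and it is bonded to N5. N5 has the formal positive charge, two methyl groups and C7. C7 is joined to C4, and C4 bears H4, a methyl group and the methoxymethyl arm. On the right side the former H4 is bonded to C1, and N5 belongs to the neutral amine `CN(C)C`. C4-C7 rises to a double bond in `C=C(C)COC`.

As drawn, from left to right, this step is an alpha',beta elimination of a free ammonium ylide over five centres, the ylide carbon taking the beta hydrogen, giving an alkene and a tertiary amine.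

Two questions go up on the board. How high is the saddle point of this step, and what is the reaction energy? Then a third: how far do these numbers differ from one level to the next? We locate the saddle point and the minima on both sides at B3LYP-D3(BJ)/def2-SVP, and every other level here is a single point on those structures.

The level is B3LYP-D3(BJ)/def2-SVP in the gas phase, the energies are given in electronic energy and a barrier is counted from the reactant at its lowest located minimum, unless something else is named. On that footing the step has to clear a 5.4 kcal/mol barrier at B3LYP-D3(BJ)/def2-SVP in the gas phase, in electronic energy, above the reactant at its lowest located minimum. For the whole step, the calculation finds a -41.5 kcal/mol reaction energy at B3LYP-D3(BJ)/def2-SVP in the gas phase, in electronic energy, between the separate, relaxed molecules of the two sides.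

Now we begin the single points, and we stay on the same basis set with B3LYP/def2-SVP. What height does the saddle point have here? We write down a 4.7 kcal/mol barrier at B3LYP/def2-SVP//B3LYP-D3(BJ)/def2-SVP in the gas phase, in electronic energy, above the reactant at its lowest located minimum. Beside it goes a -50.2 kcal/mol reaction energy at B3LYP/def2-SVP//B3LYP-D3(BJ)/def2-SVP in the gas phase, in electronic energy, between the separate, relaxed molecules of the two sides. From B3LYP-D3(BJ)/def2-SVP to B3LYP/def2-SVP//B3LYP-D3(BJ)/def2-SVP the barrier, counted from the reactant at its lowest located minimum, moves by 0.7 kcal/mol: the two values count as about the same; both barriers are in electronic energy in the gas phase.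

Let us turn to the next name on our board, ωB97X-D/def2-SVP, again on that basis set. What does the saddle point come to? This single point yields a 10.4 kcal/mol barrier at ωB97X-D/def2-SVP//B3LYP-D3(BJ)/def2-SVP in the gas phase, in electronic energy, above the reactant at its lowest located minimum. For the two sides of the reaction we note a -39.5 kcal/mol reaction energy at ωB97X-D/def2-SVP//B3LYP-D3(BJ)/def2-SVP in the gas phase, in electronic energy, between the separate, relaxed molecules of the two sides. From B3LYP-D3(BJ)/def2-SVP to ωB97X-D/def2-SVP//B3LYP-D3(BJ)/def2-SVP the barrier, counted from the reactant at its lowest located minimum, rises by 5.0 kcal/mol; both barriers are in electronic energy in the gas phase.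

Two levels remain, each with that same name and another basis set. We take ωB97X-D/def2-TZVP next and ask the same two questions of it. The saddle point comes out with an 11.8 kcal/mol barrier at ωB97X-D/def2-TZVP//B3LYP-D3(BJ)/def2-SVP in the gas phase, in electronic energy, above the reactant at its lowest located minimum. The reaction carries a -39.9 kcal/mol reaction energy at ωB97X-D/def2-TZVP//B3LYP-D3(BJ)/def2-SVP in the gas phase, in electronic energy, between the separate, relaxed molecules of the two sides. From B3LYP-D3(BJ)/def2-SVP to ωB97X-D/def2-TZVP//B3LYP-D3(BJ)/def2-SVP the barrier, counted from the reactant at its lowest located minimum, rises by 6.4 kcal/mol; both barriers are in electronic energy in the gas phase.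

That leaves ωB97X-D/6-311+G(d,p) as the final entry on the board. For the saddle point we now write a 12.0 kcal/mol barrier at ωB97X-D/6-311+G(d,p)//B3LYP-D3(BJ)/def2-SVP in the gas phase, in electronic energy, above the reactant at its lowest located minimum. The reaction stands with a -38.3 kcal/mol reaction energy at ωB97X-D/6-311+G(d,p)//B3LYP-D3(BJ)/def2-SVP in the gas phase, in electronic energy, between the separate, relaxed molecules of the two sides. From B3LYP-D3(BJ)/def2-SVP to ωB97X-D/6-311+G(d,p)//B3LYP-D3(BJ)/def2-SVP the barrier, counted from the reactant at its lowest located minimum, rises by 6.6 kcal/mol; both barriers are in electronic energy in the gas phase.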